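The question is how high the barrier of this step is, and how that height depends on what is counted and from where: `c1ccc([C:4]([CH:9]=[CH2:6])=[CH2:8])cc1.N#C[C:3]#[CH:1]>>N#C[C:3]1=[CH:1][CH2:6][CH:9]=[C:4](c2ccccc2)[CH2:8]1`. A phenyl group sits on C4, which also carries the methylene end C8 and is joined to C9, and C9 bears the methylene end C6. A cyano group sits on C3, and C3 is triple-bonded to C1, which carries a hydrogen. Two bonds form, C6-C1 and C8-C3, and a ring of six carbons closes. C9-C4 rises to a double bond, C6-C9 and C4-C8 each drop to a single bond, and C1-C3 drops from a triple to a double bond.

The step drawn here, read from left to right, is a Diels-Alder reaction with an alkyne as the dienophile.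

The forecaster reasoned that the cyano group on C3 would lower the empty orbital of the alkyne. It thought the phenyl group on C4 would raise the filled orbital of the diene. It expected the stiff triple bond to cost something, and it expected the cyano group to make up much of that cost. It also expected a price for bringing the diene into its planar cisoid form. The forecaster reasoned that turning two pi bonds into two sigma bonds would release much energy, and it mistakenly expected an alkyne to release less than an alkene, when as a rule an alkyne releases more. It also expected help from conjugation of the cyano group into the new ring double bond.

Now the height itself. What follows is electronic energy at ωB97M-V/def2-TZVP on geometries from B3LYP-D3(BJ)/def2-SVP in the gas phase, with each barrier counted from the separated molecules, wherever nothing else is named. For the step as drawn, the calculation arrives at a barrier of 18.3 kcal/mol at ωB97M-V/def2-TZVP//B3LYP-D3(BJ)/def2-SVP in the gas phase, in electronic energy, above the separated molecules. On the height of the climb, the blind forecast of 20.0 kcal/mol for the barrier in electronic energy above the separated molecules at ωB97M-V/def2-TZVP//B3LYP-D3(BJ)/def2-SVP in the gas phase came out 1.7 kcal/mol too high, which counts as a hit.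

The kind of energy comes next. With vibrations at their zero point, the step has a barrier of 19.2 kcal/mol at ωB97M-V/def2-TZVP//B3LYP-D3(BJ)/def2-SVP in the gas phase, in electronic energy with zero-point energy, above the separated molecules. The enthalpy of activation is the heat content of the transition state minus that of the reactants, with the thermal energy of each included. This quantity appears as a barrier of 18.6 kcal/mol at ωB97M-V/def2-TZVP//B3LYP-D3(BJ)/def2-SVP in the gas phase, in enthalpy, above the separated molecules. Free energy brings a barrier of 30.3 kcal/mol at ωB97M-V/def2-TZVP//B3LYP-D3(BJ)/def2-SVP in the gas phase, in free energy (harmonic, 1 atm), above the separated molecules. The treatment of the low modes then gives a barrier of 30.9 kcal/mol at ωB97M-V/def2-TZVP//B3LYP-D3(BJ)/def2-SVP in the gas phase, in free energy (low modes after Grimme, 1 atm), above the separated molecules. The standard state is the remaining change, and it brings a barrier of 29.1 kcal/mol at ωB97M-V/def2-TZVP//B3LYP-D3(BJ)/def2-SVP in the gas phase, in free energy (low modes after Grimme, 1 M), above the separated molecules.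

The other starting point is the complex of the two partners. Counted that way, the step has a barrier of 21.1 kcal/mol at ωB97M-V/def2-TZVP//B3LYP-D3(BJ)/def2-SVP in the gas phase, in electronic energy, above the complex of the two partners. The free-energy counterpart is a barrier of 23.0 kcal/mol at ωB97M-V/def2-TZVP//B3LYP-D3(BJ)/def2-SVP in the gas phase, in free energy (low modes after Grimme, 1 M), above the complex of the two partners.

Where does the step lead? The path ends with a reaction energy of -66.5 kcal/mol at ωB97M-V/def2-TZVP//B3LYP-D3(BJ)/def2-SVP in the gas phase, in electronic energy, between the minima at the two ends of the path. The reaction also has a reaction energy of -69.3 kcal/mol at ωB97M-V/def2-TZVP//B3LYP-D3(BJ)/def2-SVP in the gas phase, in electronic energy, between the separate, relaxed molecules of the two sides. The blind forecast of -45.0 kcal/mol for the reaction energy in electronic energy between the separate, relaxed molecules of the two sides at ωB97M-V/def2-TZVP//B3LYP-D3(BJ)/def2-SVP in the gas phase came out 24.3 kcal/mol too high.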